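Here is the problem as it is set. The step is `C/[C:4](N)=[N:7]/[NH:9][CH:3]=O>>[H]/[N:9]=[N:7]/[C:4](C)(N)[CH:3]=O`: a formyl carbon changes its place within one molecule. How high is the barrier, and which is further along at the transition state, C4-C3 or N9-C3? On the convention: energies are given in electronic energy at B3LYP-D3/TZVP in the gas phase, unless something else is named, and a barrier is counted from the reactant as the data set optimised it on its own. The RGD1 data set reports no path followed from this saddle point at a DFT level; it assigned the saddle point to this reaction with a trained classifier; the energies, at B3LYP-D3/TZVP, are the set's own, and the bond orders and charges are ours, at B3LYP-D3(BJ)/def2-SVP on the set's geometries.

Begin with the drawn structures. In the reactant the formyl carbon C3 is bonded to N9, which also carries a hydrogen. N9 is bonded to N7, and N7 is doubly bonded to C4, the carbon that bears a methyl group and an amino group. In the product C3 is bonded to C4, which now has four single bonds, and the double bond is drawn between N9 and N7. So C4-C3 forms and N9-C3 breaks. N9-N7 rises to a double bond, and C4-N7 drops to a single bond. The reacting atoms C4, N7, N9 and C3 make a ring of four atoms at the transition state.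

What would one expect from the structures alone? The forecaster reasoned that a carbon shifting over a three-atom unit in a single step should be costly. It reasoned that the migrating carbon would have to keep partial bonds to both ends inside a small ring, where overlap should be poor. The forecaster thought that the reactant would draw stability from its amide nitrogen feeding the carbonyl group and from the amino group on the amidine carbon, and that the product should give all of this up. The forecaster judged the diazene unit to be a weak, energy-rich group, so it expected a product above the reactant and a transition state with the new carbon-carbon bond fairly advanced. It also expected the breaking bond to nitrogen to be clearly stretched there.

Now the height of the climb. The calculation gives a 75.8 kcal/mol barrier in electronic energy at B3LYP-D3/TZVP in the gas phase (above the reactant as the data set optimised it on its own). On the barrier: the blind forecast of 48.0 kcal/mol for the barrier in electronic energy at B3LYP-D3/TZVP in the gas phase (above the reactant as the data set optimised it on its own) lies 27.8 kcal/mol under the calculated value. For the balance between the two sides the calculation gives a 31.6 kcal/mol reaction energy in electronic energy at B3LYP-D3/TZVP in the gas phase (between the molecules of the two sides, each as the data set optimised it on its own). For the way back it gives a reverse barrier in electronic energy at B3LYP-D3/TZVP in the gas phase (above the product as the data set optimised it on its own) that comes to 44.2 kcal/mol.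

Next, the geometry of the four-atom ring. The calculated saddle point shows lengths of 1.93 Å for C4-C3 and 1.52 Å for N9-C3 at the transition state. On the forming bond: the forecast of 2.05 Å for C4-C3 is 0.12 Å longer than the calculated value and counts as a hit. On the breaking bond: the forecast of 1.85 Å for N9-C3 is 0.33 Å longer than the calculated value.

Lengths alone do not say how far a bond has changed, and bond orders are the tool for that; the charges are IAO charges and the bond orders are of Wiberg's kind, in the IAO basis, at B3LYP-D3(BJ)/def2-SVP on the data set's geometries. The calculation gives a C4-C3 bond order of 0.50 at the transition state and an N9-C3 bond order of 0.83. On how far each has come: C4-C3 has made 54% of its change in bond order, and N9-C3 has made 31% of its change in bond order. The nitrogen backbone shows an N9-N7 bond order of 1.58 and a C4-N7 bond order of 1.15. On the forming and the breaking bond: C4-C3 is further along than N9-C3 at the transition state.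

In short: a barrier of 75.8 kcal/mol in electronic energy at B3LYP-D3/TZVP in the gas phase (above the reactant as the data set optimised it on its own); C4-C3 further along than N9-C3 at the transition state.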